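What can the drawing vouch for before any energy is claimed? In `N#C[C-:9](C#N)[S+:3]=[C:7]1CCC[CH2:6]1`, C9 carries two cyano groups and a formal negative charge, and it is bonded to S3, which bears a formal positive charge. S3 is doubly bonded to C7. C7 and C6 are neighbours in a five-membered ring of carbon atoms, and C6 carries H6. C9 and C6 are linked through S3 and C7, with no direct bond between them. The other side of the arrow is `N#C[CH:9](C#N)[S:3][C:7]1=[CH:6]CCC1`.

What has to change between these two structures? H6-C6 breaks and H6-C9 forms. C6-C7 rises to a double bond, and C7-S3 drops to a single bond. The step drawn here, read from left to right, is a 1,4-shift of a hydrogen in a thiocarbonyl ylide, from an alkyl group on one ylide carbon to the other ylide carbon, giving a vinyl sulfide.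

Where does the calculation stand on this step? The saddle point and the minima on both sides were optimised at B3LYP-D3(BJ)/def2-SVP, and each further level here is a single point on those geometries. That leaves two open questions. How high is the barrier at each level? And how far does each value lie from the value at the geometry's own level?

Energies are given in electronic energy at B3LYP-D3(BJ)/def2-SVP in the gas phase and a barrier is counted from the reactant at its lowest located minimum, unless something else is named. The geometry's own level gives a 22.9 kcal/mol barrier at B3LYP-D3(BJ)/def2-SVP in the gas phase, in electronic energy, above the reactant at its lowest located minimum. What do the single points give? The calculation has a 24.0 kcal/mol barrier at B3LYP/6-31G(d)//B3LYP-D3(BJ)/def2-SVP in the gas phase, in electronic energy, above the reactant at its lowest located minimum. The next single point brings a 25.3 kcal/mol barrier at B3LYP-D3(BJ)/def2-TZVP//B3LYP-D3(BJ)/def2-SVP in the gas phase, in electronic energy, above the reactant at its lowest located minimum. The third comes to a 23.3 kcal/mol barrier at PBE0-D3(BJ)/def2-TZVP//B3LYP-D3(BJ)/def2-SVP in the gas phase, in electronic energy, above the reactant at its lowest located minimum.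

A sceptic asks the same of the two ends of the path. What separates the reactant from the product? The geometry's own level yields a reaction energy of -15.3 kcal/mol at B3LYP-D3(BJ)/def2-SVP in the gas phase, in electronic energy, between the reactant and the product, each at its lowest located minimum. Next comes a reaction energy of -16.4 kcal/mol at B3LYP/6-31G(d)//B3LYP-D3(BJ)/def2-SVP in the gas phase, in electronic energy, between the reactant and the product, each at its lowest located minimum. The following single point has a reaction energy of -13.3 kcal/mol at B3LYP-D3(BJ)/def2-TZVP//B3LYP-D3(BJ)/def2-SVP in the gas phase, in electronic energy, between the reactant and the product, each at its lowest located minimum. The third stands at a reaction energy of -12.6 kcal/mol at PBE0-D3(BJ)/def2-TZVP//B3LYP-D3(BJ)/def2-SVP in the gas phase, in electronic energy, between the reactant and the product, each at its lowest located minimum.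

Back to the barrier, then, and to the second question: what separates each single point from the geometry's own level? In electronic energy in the gas phase, the change from B3LYP-D3(BJ)/def2-SVP to B3LYP/6-31G(d)//B3LYP-D3(BJ)/def2-SVP raises the barrier, counted from the reactant at its lowest located minimum, by 1.1 kcal/mol. Taking the next single point, in electronic energy in the gas phase, the change from B3LYP-D3(BJ)/def2-SVP to B3LYP-D3(BJ)/def2-TZVP//B3LYP-D3(BJ)/def2-SVP raises the barrier, counted from the reactant at its lowest located minimum, by 2.4 kcal/mol. And for the third, in electronic energy in the gas phase, the change from B3LYP-D3(BJ)/def2-SVP to PBE0-D3(BJ)/def2-TZVP//B3LYP-D3(BJ)/def2-SVP moves the barrier, counted from the reactant at its lowest located minimum, by 0.4 kcal/mol: the two values count as about the same.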